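Student: How high is the barrier when the thiolate displaces bromide next to the ketone, and what does the transition state look like?

Let us begin with what the forecaster had in hand. It saw the two drawn molecules, the bonds that change, the method and the medium. It saw no computed energy and no computed distance. The reaction as drawn is `CC(C)(C)[S-:8].CC(=O)[CH2:6][Br:2]>>CC(=O)[CH2:6][S:8]C(C)(C)C.[Br-:2]`. For naming, partner A is `CC(C)(C)[S-:8]`, which bears S8, and partner B is `CC(=O)[CH2:6][Br:2]`, which bears Br2 and C6. In the drawing, S8 bears a formal negative charge and a tert-butyl group, while C6 is a methylene carbon placed between Br2 and a carbonyl carbon. S8-C6 forms, and C6-Br2 breaks.

From these structures the forecaster reasoned that the carbonyl group beside the reacting carbon would take up some of the developing negative charge. It expected this to ease the climb compared with a plain alkyl bromide. The forecaster thought that a soft sulfur anion should suit a soft carbon-bromine electrophile. It also expected the tert-butyl group on sulfur to add something to the climb. The forecaster pictured both changing bonds as stretched by a like share of their normal single-bond lengths, and it would therefore give the two distances the same value. Its guess for the position of the transition state was central.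

Now to the calculation, geometry to begin with. On the shape of the route, the path runs in one stage. The optimised saddle point has a single imaginary frequency of 223i cm-1 and an angle S8-C6-Br2 of 174° at the transition state. The incoming sulfur stands at an S8-C6 distance of 2.76 Å at the transition state, against an S8-C6 distance of 1.83 Å at the product end of the path. The blind forecast of 2.45 Å for S8-C6 at the transition state was 0.31 Å too short. For the leaving group, the saddle point shows a C6-Br2 distance of 2.21 Å, set beside a C6-Br2 distance of 2.08 Å at the reactant end of the path. As to this distance, the blind forecast of 2.45 Å for C6-Br2 at the transition state was 0.24 Å too long.

How far have the bonds come in electronic terms? A convention is needed here: the bond orders are of Wiberg's kind, in the IAO basis and the charges are IAO charges, at B3LYP-D3(BJ)/ma-def2-SVP (with p functions on hydrogen). By that count, S8-C6 has made 12% of its change in bond order at the transition state, and C6-Br2 has made 18% of its change in bond order. Averaged, the two forming and breaking bonds have made 15% of their change in bond order on average. On the position of the saddle point, the blind forecast that the transition state would be central does not hold: the transition state is early.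

The shapes of the partners have a price as well: the electronic distortion energy of partner B at B3LYP-D3(BJ)/ma-def2-SVP (with p functions on hydrogen) in a conductor-like polarizable continuum model of acetonitrile, 8.8 kcal/mol, is larger than that of partner A, 0.2 kcal/mol. Against that stands an electronic interaction energy of -13.2 kcal/mol between the two distorted partners at the transition state at B3LYP-D3(BJ)/ma-def2-SVP (with p functions on hydrogen) in a conductor-like polarizable continuum model of acetonitrile.

Finally the energies, and their convention comes before them: barriers are counted from the complex of the two partners; the geometries were optimised in that medium too; unless something else is named they are given in free energy (harmonic, 1 atm), in a conductor-like polarizable continuum model of acetonitrile, at ωB97M-V/def2-TZVP//B3LYP-D3(BJ)/ma-def2-SVP (with p functions on hydrogen). The far end of the path lies at a reaction energy in free energy (harmonic, 1 atm) between the minima at the two ends of the path at ωB97M-V/def2-TZVP//B3LYP-D3(BJ)/ma-def2-SVP (with p functions on hydrogen) in a conductor-like polarizable continuum model of acetonitrile that comes to -44.4 kcal/mol. For the climb itself, the calculation finds a barrier in free energy (harmonic, 1 atm) above the complex of the two partners at ωB97M-V/def2-TZVP//B3LYP-D3(BJ)/ma-def2-SVP (with p functions on hydrogen) in a conductor-like polarizable continuum model of acetonitrile that comes to 3.0 kcal/mol. The blind forecast of 12.0 kcal/mol for the barrier in free energy (harmonic, 1 atm) above the complex of the two partners at ωB97M-V/def2-TZVP//B3LYP-D3(BJ)/ma-def2-SVP (with p functions on hydrogen) in a conductor-like polarizable continuum model of acetonitrile was 9.0 kcal/mol too high.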